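Which way round does the alkyne add to this ring, and how high is the barrier each way?

Let us begin with what is drawn. One partner is `O=C1CC[N+:3](=[CH2:6])[N-:8]1`, a five-membered ring that holds a carbonyl group and two neighbouring nitrogen atoms. N8 carries the formal negative charge and is bonded to the carbonyl carbon. N3 carries the formal positive charge and holds a double bond to C6, a methylene carbon with no other substituent. Two methylene groups of the ring link N3 back to the carbonyl carbon. The other partner is `Fc1cc(F)cc([C:9]#[CH:4])c1`, a terminal alkyne. C4 bears a hydrogen atom, and C9 bears a benzene ring with two fluorine atoms.

Now the fork. C6 and N8 are the two ends of the ring partner that must bond to the alkyne, and the alkyne offers two carbons, so there are two ways to pair them. The path called substituted carbon at carbon is drawn as `O=C1CC[N+:3](=[CH2:6])[N-:8]1.Fc1cc(F)cc([C:9]#[CH:4])c1>>O=C1CC[N:3]2[CH2:6][C:9](c3cc(F)cc(F)c3)=[CH:4][N:8]12`. Here C6-C9 and N8-C4 form. The path called substituted carbon at nitrogen is drawn as `O=C1CC[N+:3](=[CH2:6])[N-:8]1.Fc1cc(F)cc([C:9]#[CH:4])c1>>O=C1CC[N:3]2[CH2:6][CH:4]=[C:9](c3cc(F)cc(F)c3)[N:8]12`. Here C6-C4 and N8-C9 form. On both paths C6-N3 drops to a single bond, and the triple bond of the alkyne becomes a double bond. The two products are `O=C1CCN2CC(c3cc(F)cc(F)c3)=CN12` and `O=C1CCN2CC=C(c3cc(F)cc(F)c3)N12`. Each is a pair of five-membered rings sharing the nitrogen-nitrogen bond.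

What might one foresee from these drawings alone? The forecaster reasoned that N8 would attack as the nucleophilic end of the ring. It reasoned that the aryl group would polarise the triple bond away from itself and leave the terminal carbon C4 as the best site of attack. The forecaster expected that character developing on C9 would be delocalised into the fluorinated ring. The forecaster argued that N8 bonding to C9 would go against that polarisation. The forecaster expected that the substituted carbon at carbon path would have the lower barrier, and it guessed the size of the gap as well.

What follows is electronic energy at ωB97M-V/def2-TZVP on geometries from B3LYP-D3(BJ)/def2-SVP in the gas phase, with each barrier counted from the separated molecules, wherever nothing else is named. Now the two barriers. The blind forecast that the substituted carbon at carbon path would have the lower barrier does not hold: the barrier in electronic energy above the separated molecules at ωB97M-V/def2-TZVP//B3LYP-D3(BJ)/def2-SVP in the gas phase on the substituted carbon at carbon path, 9.6 kcal/mol, is higher than that on the substituted carbon at nitrogen path, 8.4 kcal/mol. The blind forecast of 2.5 kcal/mol for the gap by which the substituted carbon at carbon path would lie below the other, both barriers taken in electronic energy above the separated molecules at ωB97M-V/def2-TZVP//B3LYP-D3(BJ)/def2-SVP in the gas phase, came out 3.7 kcal/mol too large.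

What do the two saddle points look like? The optimised structure on the substituted carbon at carbon path shows lengths of 2.29 Å for C6-C9 and 2.09 Å for N8-C4 at the transition state of the substituted carbon at carbon path. Bond orders are Wiberg bond orders in the IAO basis, at B3LYP-D3(BJ)/def2-SVP. How far have these two bonds come? C6-C9 has covered 28% of the way to its product bond order at the transition state of the substituted carbon at carbon path, and N8-C4 has covered 31% of the way to its product bond order. N8-C4 and C6-C9 are about equally far along at the transition state of the substituted carbon at carbon path.

Turn now to the other pairing and ask the same questions. The optimised structure on the substituted carbon at nitrogen path shows lengths of 2.11 Å for C6-C4 and 2.52 Å for N8-C9 at the transition state of the substituted carbon at nitrogen path. C6-C4 has covered 37% of the way to its product bond order, and N8-C9 has covered 15% of the way to its product bond order. At the transition state of the substituted carbon at nitrogen path, N8-C9 is less advanced than C6-C4. And where do the saddle points stand between the two ends of the reaction? The transition state is early in both paths.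

Next, the products. The reaction energy in electronic energy between the separate, relaxed molecules of the two sides at ωB97M-V/def2-TZVP//B3LYP-D3(BJ)/def2-SVP in the gas phase on the substituted carbon at nitrogen path, -58.4 kcal/mol, is higher than that on the substituted carbon at carbon path, -60.2 kcal/mol.

Back to the saddle points for the verdict. The substituted carbon at nitrogen path is favoured over the substituted carbon at carbon path, of the paths computed: the barrier in electronic energy above the separated molecules at ωB97M-V/def2-TZVP//B3LYP-D3(BJ)/def2-SVP in the gas phase of the substituted carbon at nitrogen path lies 1.2 kcal/mol below that of the substituted carbon at carbon path.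

One further pair of barriers remains to be read. The barrier in electronic energy above the separated molecules at B3LYP-D3(BJ)/def2-SVP in the gas phase on the substituted carbon at carbon path, 5.8 kcal/mol, is higher than that on the substituted carbon at nitrogen path, 2.6 kcal/mol.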